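Question: what does the barrier of the ring closure `C1CC1[C:5](/[CH:3]=[CH:2]\[CH:6]=[CH2:1])=[CH2:8]>>C1CC1[C:5]1=[CH:3][CH:2]=[CH:6][CH2:1][CH2:8]1` amount to, and how does that figure depend on the way it is quoted?

Start with the reactant `[CH2:1]=[CH:6]/[CH:2]=[CH:3]\[C:5](=[CH2:8])C1CC1` as drawn. Its reacting atoms make a chain of six carbons, from the methylene end C8 through C5, C3, C2 and C6 to the methylene end C1. A cyclopropyl group sits on C5, an inner atom of the chain; both chain ends bear only hydrogen. In the step, C1-C8 forms and closes a ring. C1-C6, C2-C3 and C5-C8 each drop to a single bond, while C6-C2 and C3-C5 each rise to a double bond. The product `[CH:2]1=[CH:6][CH2:1][CH2:8][C:5](C2CC2)=[CH:3]1` is a six-membered ring with two double bonds, and C5 still carries the cyclopropyl group.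

The forecaster reasoned that the cyclopropyl group should shift neither barrier nor reaction energy much, since C5 would keep a double bond on both sides. It expected the reactant at its lowest located minimum to be extended, so that folding the chain would cost some energy before the ends could meet. On top of that the forecaster assumed the usual cost of closing a parent triene. For the reaction energy, the forecaster argued that trading a pi bond for a sigma bond should pay, though one double bond would leave the conjugation.

Now the energies need a convention: the level is ωB97M-V/def2-TZVP//B3LYP-D3(BJ)/def2-SVP in the gas phase and the energies are given in electronic energy, unless something else is named; a barrier is counted from the reactant at its lowest located minimum. The saddle point stands at a barrier of 28.4 kcal/mol in electronic energy above the reactant at its lowest located minimum at ωB97M-V/def2-TZVP//B3LYP-D3(BJ)/def2-SVP in the gas phase. The blind forecast of 30.0 kcal/mol for the barrier in electronic energy above the reactant at its lowest located minimum at ωB97M-V/def2-TZVP//B3LYP-D3(BJ)/def2-SVP in the gas phase was 1.6 kcal/mol too high, which counts as a hit. For the two sides of the step the computed result is a reaction energy of -22.5 kcal/mol in electronic energy between the separate, relaxed molecules of the two sides at ωB97M-V/def2-TZVP//B3LYP-D3(BJ)/def2-SVP in the gas phase. On this second quantity, the blind forecast of -17.0 kcal/mol for the reaction energy in electronic energy between the separate, relaxed molecules of the two sides at ωB97M-V/def2-TZVP//B3LYP-D3(BJ)/def2-SVP in the gas phase was 5.5 kcal/mol too high.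

The starting point of the count comes next. Following the path back from the saddle point leads to a minimum of its own, and from it the calculation finds a barrier of 24.8 kcal/mol in electronic energy above the minimum at the reactant end of the path at ωB97M-V/def2-TZVP//B3LYP-D3(BJ)/def2-SVP in the gas phase.

Then the level of theory: with the saddle point and the minima on both sides kept as optimised at B3LYP-D3(BJ)/def2-SVP, the barrier in electronic energy above the reactant at its lowest located minimum in the gas phase comes to 25.9 kcal/mol at B3LYP-D3(BJ)/def2-SVP, 26.1 kcal/mol at B3LYP-D3(BJ)/6-31G(d), 28.3 kcal/mol at ωB97X-D/6-311+G(d,p), 27.5 kcal/mol at ωB97X-D/def2-SVP and 28.4 kcal/mol at ωB97M-V/def2-TZVP. Against the level of the geometry itself, going from B3LYP-D3(BJ)/def2-SVP to ωB97X-D/def2-SVP//B3LYP-D3(BJ)/def2-SVP, in electronic energy in the gas phase, raises the barrier, counted from the reactant at its lowest located minimum, by 1.6 kcal/mol. With the other basis set, going from B3LYP-D3(BJ)/def2-SVP to ωB97X-D/6-311+G(d,p)//B3LYP-D3(BJ)/def2-SVP, in electronic energy in the gas phase, raises the barrier, counted from the reactant at its lowest located minimum, by 2.4 kcal/mol. Within the geometry's own functional, going from B3LYP-D3(BJ)/def2-SVP to B3LYP-D3(BJ)/6-31G(d)//B3LYP-D3(BJ)/def2-SVP, in electronic energy in the gas phase, moves the barrier, counted from the reactant at its lowest located minimum, by 0.1 kcal/mol, which counts as about the same.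

The medium remains. For acetonitrile, going from the gas phase to the SMD (solvation model based on density) continuum model of acetonitrile at B3LYP-D3(BJ)/def2-SVP, in electronic energy, moves the barrier, counted from the reactant at its lowest located minimum, by 1.0 kcal/mol, which counts as about the same. For toluene, going from the gas phase to the SMD (solvation model based on density) continuum model of toluene at B3LYP-D3(BJ)/def2-SVP, in electronic energy, moves the barrier, counted from the reactant at its lowest located minimum, by 0.9 kcal/mol, which counts as about the same.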